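Here is the drawing: `FC(c1cc(C[C@H]2SC(=O)N(C2=O)CC2(C)CCCCC2)c[c:8]c1OC[CH:4]=[CH2:9])(F)F>>O=C1[C@H](SC(=O)N1CC1(C)CCCCC1)Cc1cc(C(F)(F)F)c2[c:8](c1)[C@H:4]([CH2:9])CO2`. On the left, C8 is the radical carbon of the benzene ring and carries no hydrogen. One ring neighbour of C8 bears the oxygen that holds the allyl group, and the next ring carbon round from there bears the trifluoromethyl group. The other ring neighbour of C8 is a plain ring carbon with one hydrogen. The oxygen is joined to a methylene group, and that methylene is joined to C4, which carries one hydrogen and is double-bonded to the terminal methylene carbon C9.

In kind, the step is a closure of a five-membered ring by an aryl radical on an allyl group. One new bond is drawn: C4-C8 forms. The C9-C4 bond becomes a single bond, and C9 is the radical carbon on the right, a methylene group outside the new ring.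

How far apart are C4 and C8 in the transition structure, and how much has the double bond stretched there? The transition state has C4-C8 of length 2.35 Å at the saddle and a C9-C4 distance of 1.34 Å at the saddle point. The drawn alkene on the left has a C9-C4 distance of 1.32 Å in the path's first minimum. The closed ring on the right has C4-C8 measuring 1.52 Å in the path's last minimum and a C9-C4 distance of 1.48 Å at the end of the path.

What does the closure cost, and where does the step finish? For the energies, numbers mean gas-phase free energy (298 K, 1 atm, low modes after Grimme), counted from the path's first minimum. Both geometries and energies were taken from OrbMol v2, which is a neural network potential. The closure faces a barrier of 2.3 kcal/mol. The step as a whole comes with a -34.8 kcal/mol reaction energy between the minima at either end. One initial conformer stands behind the barrier. The potential was fitted to ωB97M-V in def2-TZVPD.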